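`COC(=O)C[C:2](=[CH2:3])[CH-:9][N+:4]#[C:1]C>>COC(=O)C[C:2]1=[CH:9][N:4]=[C:1](C)[CH2:3]1`

`C[C:1]#[N+:4][CH-:9][C:2](Oc1ccccc1)=[CH2:3]>>C[C:1]1=[N:4][CH:9]=[C:2](Oc2ccccc2)[CH2:3]1`

Taken from left to right as drawn, each of the two reactions is a 1,5-electrocyclisation of a C-vinyl nitrile ylide.

In the (methoxycarbonyl)methyl member and the phenoxy member alike, the left-hand side is an open chain of five labelled atoms, C3, C2, C9, N4 and C1, with a methyl group on C1. This chain carries formal charges, positive on N4 and negative on C9. The right-hand side of each reaction is a neutral five-membered ring of the same five atoms. It is closed by C1-C3, the new bond that the left-hand side lacks. C2-C3 drops to a single bond, and C9-C2 rises to a double bond. C1-N4, a triple bond on the left-hand side, is a double bond on the right-hand side. No link between the labelled atoms is lost.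

The one group that is changed stands on C2. In the (methoxycarbonyl)methyl member it is joined to C2 through a methylene carbon, with the ester group beyond that carbon. In the phenoxy member it is joined to C2 through oxygen, with the phenyl ring beyond that oxygen. On the left-hand side C2 is double-bonded to C3; on the right-hand side it is a ring carbon double-bonded to C9. C2 is thus itself an atom whose bonds change, and it is the neighbour of C3, one end of the new bond.

The four reaction energies are computed at B3LYP-D3(BJ)/def2-SVP for the gas phase; both reaction energies are defined alike: the difference between the reactant and the product, each at its lowest located minimum, with the left-hand side subtracted; reaction energies are ranked with their signs, the more negative being the lower, and not ranked at 1.0 kcal/mol or less apart; neither kind of energy has structures of its own: structures and harmonic frequencies are those of B3LYP-D3(BJ)/def2-SVP; free energy is meant at 298.15 K, with each molecule as an ideal gas at 1 atm.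

In electronic energy the (methoxycarbonyl)methyl member shows a reaction energy of -41.2 kcal/mol, the phenoxy member one of -38.9 kcal/mol; the difference comes to 2.3 kcal/mol, and the lower value belongs to the (methoxycarbonyl)methyl member.

In free energy, -39.0 kcal/mol is computed as the reaction energy of the (methoxycarbonyl)methyl member, -34.8 kcal/mol as that of the phenoxy member, so that the (methoxycarbonyl)methyl member lies 4.2 kcal/mol lower.

On paper, the phenoxy member's reaction forwards and the (methoxycarbonyl)methyl member's backwards add up to an exchange, whose energy is the phenoxy member's reaction energy less the (methoxycarbonyl)methyl member's.

Between electronic energy and free energy the shifts in reaction energy are +2.2 kcal/mol for the (methoxycarbonyl)methyl member, +4.1 kcal/mol for the phenoxy member: the difference goes from +2.3 kcal/mol to +4.2 kcal/mol, a change of 1.9 kcal/mol.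

From 108 reactions of this class 121 pairs were formed and counted: by size, reaction energies shift by 3.9 kcal/mol in the median and differences change by 0.7 kcal/mol; eight in ten differences change by no more than 1.1 kcal/mol; for the 82 pairs that can be ranked in electronic energy, the ranking in free energy is the same in 79, reversed in none and too close to call in 3; this pair is one of the pairs counted for the class.

If a further pair from the class is to be judged, carry the difference in electronic energy over unchanged; eight times out of ten the difference in free energy lies within 1.1 kcal/mol of that; the lower member stays the lower in 79 of 82 pairs that can be ranked; for a single reaction energy the median shift is 3.9 kcal/mol: at least twice a difference's 0.7 kcal/mol; what is measured is the change of the kind of energy, not the error of the harmonic treatment.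

This pair's own difference changes by 1.9 kcal/mol between the two settings, outside the rule's 1.1 kcal/mol; the (methoxycarbonyl)methyl member stays the lower member, in electronic energy and in free energy.

How often such an estimate holds was counted on some computed cases of the class; for further cases it may hold less often.

The electronic reaction energies are better taken from ωB97M-V/def2-TZVP, which on the same geometries gives -50.2 kcal/mol for the (methoxycarbonyl)methyl member and -47.1 kcal/mol for the phenoxy member.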